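When `C#[N+][NH-]` meets `C=C(CC)C(=O)OC`, which end of the first molecule ends up on which carbon of the second?

Good question, and we can start with nothing but the drawings. With labels, the first molecule is `[CH:6]#[N+:2][NH-:9]`. It is a chain of three heavy atoms: C6 carries one hydrogen, N2 in the middle carries the formal positive charge, and N9 at the other end carries one hydrogen and the formal negative charge. Neither end bears any other group. The second molecule, with labels, is `CC[C:5](C(=O)OC)=[CH2:4]`. Its carbon-carbon double bond runs between C4 and C5. C4 is a bare methylene end, while C5 bears two groups, an ethyl group and a methyl ester group. So the two carbons of the double bond differ, and the two ends of the chain differ as well.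

Both ends of the chain must bond to the double bond, and a ring of five atoms closes. That can happen in two ways. On the path called substituted carbon at nitrogen, C6-C4 forms and N9-C5 forms: `[CH:6]#[N+:2][NH-:9].CC[C:5](C(=O)OC)=[CH2:4]>>CC[C@@:5]1(C(=O)OC)[NH:9][N:2]=[CH:6][CH2:4]1`. On the path called substituted carbon at carbon, the pairs are swapped, and C6-C5 forms and N9-C4 forms: `[CH:6]#[N+:2][NH-:9].CC[C:5](C(=O)OC)=[CH2:4]>>CC[C@@:5]1(C(=O)OC)[CH:6]=[N:2][NH:9][CH2:4]1`. In each case C4-C5 drops to a single bond, and C6-N2 drops from a triple to a double bond. The first path ends at `CC[C@:5]1(C(=O)OC)[CH2:4][CH:6]=[N:2][NH:9]1`, where N9 sits on the carbon with the ethyl and ester groups. The second ends at `CC[C@@:5]1(C(=O)OC)[CH:6]=[N:2][NH:9][CH2:4]1`, where C6 sits on that carbon.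

Here is how a forecast from the structures alone would run. The forecaster reasoned that the second molecule would be electron-poor, so that the filled orbital of the chain and the empty orbital of the second molecule should decide the matter. The forecaster expected the empty orbital to have its largest coefficient on C4. The forecaster expected the filled orbital to carry its larger coefficient on C6. The forecaster reasoned that large should pair with large, and that C6 should bond to C4 and N9 to C5. The forecaster argued that the other path would force C6 onto C5, and that the ethyl and ester groups there should add to the electronic mismatch. The forecaster expected that the substituted carbon at nitrogen path would have the lower barrier. The forecaster reasoned that the gap would rest on this bias alone, since a chain without substituents should not sharpen it further.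

Energies are given in electronic energy at ωB97M-V/def2-TZVP//B3LYP-D3(BJ)/def2-SVP in the gas phase, unless something else is named, and a barrier is counted from the separated molecules. As to the two barriers, the blind forecast that the substituted carbon at nitrogen path would have the lower barrier holds: the barrier in electronic energy above the separated molecules at ωB97M-V/def2-TZVP//B3LYP-D3(BJ)/def2-SVP in the gas phase on the substituted carbon at carbon path, 5.5 kcal/mol, is higher than that on the substituted carbon at nitrogen path, 3.8 kcal/mol. The blind forecast of 3.0 kcal/mol for the gap by which the substituted carbon at nitrogen path would lie below the other, both barriers taken in electronic energy above the separated molecules at ωB97M-V/def2-TZVP//B3LYP-D3(BJ)/def2-SVP in the gas phase, came out 1.3 kcal/mol too large, which counts as a hit.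

Computed directly, the barrier in electronic energy above the separated molecules at ωB97M-V/def2-TZVP//B3LYP-D3(BJ)/def2-SVP in the gas phase of the substituted carbon at nitrogen path lies 1.7 kcal/mol below that of the substituted carbon at carbon path. The substituted carbon at nitrogen path is favoured over the substituted carbon at carbon path, of the paths computed.

Next come the two transition states, and the measure for them needs a word: by bond order is meant the Wiberg bond order in the IAO basis, at B3LYP-D3(BJ)/def2-SVP. In both transition states the ester carbonyl group is s-cis to the C4-C5 double bond, and in each the reacting atoms form a ring of five atoms. C6-C4 has made 28% of its change in bond order at the transition state of the substituted carbon at nitrogen path, and N9-C5 has made 16% of its change in bond order. The other path brings its own pair of forming bonds: C6-C5 has made 22% of its change in bond order at the transition state of the substituted carbon at carbon path, and N9-C4 has made 28% of its change in bond order. The transition state is early in both paths. Set side by side, the mean share of their change in bond order that the two forming bonds have made at the transition state of the substituted carbon at carbon path, 25%, and that at the transition state of the substituted carbon at nitrogen path, 22%, are about the same. Synchronicity is the next question, and here the synchronicity at the transition state of the substituted carbon at carbon path, 0.88, is larger than that at the transition state of the substituted carbon at nitrogen path, 0.73.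

Turning from the transition states to the products, the reaction energy in electronic energy between the separate, relaxed molecules of the two sides at ωB97M-V/def2-TZVP//B3LYP-D3(BJ)/def2-SVP in the gas phase on the substituted carbon at carbon path, -65.9 kcal/mol, is higher than that on the substituted carbon at nitrogen path, -68.7 kcal/mol. Finally, the level that supplied the geometries has its own pair of barriers: the barrier in electronic energy above the separated molecules at B3LYP-D3(BJ)/def2-SVP in the gas phase on the substituted carbon at carbon path, 2.2 kcal/mol, is higher than that on the substituted carbon at nitrogen path, -0.1 kcal/mol.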